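The question is this: how far along its path does the saddle point of the step `Fc1ccccc1[C:3]#[N+:8][S-:7].C[C:9]#[C:6]Br>>C[c:9]1[c:3](-c2ccccc2F)[n:8][s:7][c:6]1Br` lie, and where does that place the step among its like?

Two bonds have to be made, C3-C9 and S7-C6, and no bond is drawn as breaking. Two further bonds change, C3-N8 and C9-C6: each is drawn as a triple bond on the left and as a ring bond on the right. One partner is the nitrile sulfide `Fc1ccccc1C#[N+][S-]`, the other is the bromoalkyne `CC#CBr`, and the product is the isothiazole `Cc1c(-c2ccccc2F)nsc1Br`.

As drawn, from left to right, this step is a 1,3-dipolar cycloaddition of a nitrile sulfide to an alkyne.

Now the account of the step, partner by partner. In the nitrile sulfide the reacting atoms form a chain of three, C3, N8 and S7. C3 is triply bonded to N8 and carries an aryl ring. N8 bears the formal positive charge and has no substituent. S7 bears the formal negative charge and stands at the open end of the chain. The aryl ring is a benzene ring with one fluorine, on the ring carbon next to the one bonded to C3. The fluorine therefore sits ortho to the new ring's attachment point and on no reacting atom.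

In the alkyne, C9 and C6 are joined by the triple bond. C9 carries a methyl group and C6 carries a bromine, and neither alkyne carbon bears a hydrogen.

The two new bonds join the ends of the chain to the ends of the alkyne. C3 bonds to C9, the carbon with the methyl group, and S7 bonds to C6, the carbon with the bromine. The link between N8 and S7 is present on both sides of the arrow.

The drawn product has a single five-membered heterocycle, joined to the fluorinated benzene ring. Its atoms run S7, N8, C3, C9, C6 and back to S7. In this ring C3 bears the aryl group, C9 the methyl group and C6 the bromine, which places the bromine-bearing carbon between S7 and C9. N8 and S7 carry no substituent, and the product is drawn with no formal charges.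

Energies are electronic, at B3LYP-D3(BJ)/def2-SVP in the gas phase, counted from the complex of the two partners; how far a bond has come means the share made of its change in Wiberg bond order between the path's two ends.

17.3 kcal/mol is the barrier, -73.9 kcal/mol the reaction energy.

The saddle point has C3-C9 at 2.42 Å (bond order 0.19) and S7-C6 at 2.65 Å (bond order 0.23).

On the mean the two forming bonds have come 18% of their way at the saddle point; the 205 steps of its class computed alike show a median of 18%, eight of ten between 16% and 20%: this step lies inside that span.

Of these steps the half with a reaction energy of -75.4 kcal/mol or under has its saddle points at a median of 17%, the other half at 19%: in this class the bonds have come less far at the saddle points of the more downhill steps; this step is of the less downhill half.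

Three classes, computed alike and ordered by their median reaction energies, each with that median and, behind it, the median of how far the bonds have come at its saddle points: this step's class, 205 steps: -75.4 kcal/mol, 18%; a loss of carbon dioxide from a beta-lactone ([2+2] cycloreversion to an alkene), 142 steps: -14.7 kcal/mol, 59%; a [2+2] cycloreversion of a cyclobutanone to a ketene and an alkene, 32 steps: +22.7 kcal/mol, 52%.

On a next step of this step's class allow for 2 points to either side of the class's median: eight of ten or more of its steps lie within that; less far the more downhill that next step is. This step's reaction energy is better taken from ωB97M-V/def2-TZVP, which on the same geometries gives -83.9 kcal/mol. At ωB97M-V/def2-TZVP the median reaction energy for this step's class would be about -83 kcal/mol in place of -75.4 kcal/mol.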